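Bonds to make and break in `C[C:3](C)=[S+:6][O-:9].CC(=O)N(C)C[C:5]#[CH:7]>>CC(=O)N(C)C[C:5]1=[CH:7][O:9][S:6][C:3]1(C)C`: C3-C5 and O9-C7 form, and no bond is drawn as breaking. As drawn, from left to right, this step is a 1,3-dipolar cycloaddition of a sulfine (a thiocarbonyl oxide) to an alkyne. The sulfine `C[C:3](C)=[S+:6][O-:9]` has C3 double-bonded to S6, with two methyl groups on C3; S6 carries the formal plus charge and is bonded to O9, which carries the formal minus charge. The alkyne `[CH:7]#[C:5]CN(C)C(C)=O` has a hydrogen on C7 and, on C5, a methylene group leading to an amide nitrogen that also bears a methyl group and an acetyl group. The new bond C3-C5 joins the dimethyl-bearing carbon of the sulfine to the substituted alkyne carbon, and the new bond O9-C7 joins the oxygen to the alkyne carbon with the hydrogen. C3-S6 drops to a single bond, and C5-C7 goes from triple to double. In the product `CC(=O)N(C)C[C:5]1=[CH:7][O:9][S:6][C:3]1(C)C` the formal charges are gone, and C3, C5, C7, O9 and S6 make up a five-membered ring. All barriers rest on electronic energies from B3LYP-D3(BJ)/def2-SVP; a solvent model enters by single points alone, on the geometries optimised in the gas phase; every barrier is taken from the separated molecules. This step has a barrier of 12.1 kcal/mol in the gas phase and one of 16.9 kcal/mol in a conductor-like polarizable continuum model of acetonitrile; that makes a shift of +4.8 kcal/mol. Across the 695 steps counted in this class, the median shift of the barrier is +3.1 kcal/mol; eight of ten lie between +1.5 kcal/mol and +4.2 kcal/mol; this step, itself counted, lies above that span. If a further step of this class is in question, the barrier in the conductor-like model of acetonitrile is estimated as the one in the gas phase plus 3.1 kcal/mol; the margin that goes with the estimate is 1.6 kcal/mol, the span's greatest distance from the median; the margin is as wide as the shift scatters in the class and says nothing of a model's accuracy; with 1.6 kcal/mol of margin on 3.1 kcal/mol, eight cases of ten share the sign of the shift, while its size runs from +1.5 kcal/mol to +4.2 kcal/mol. On the present step 12.1 kcal/mol plus 3.1 kcal/mol comes out at 15.2 kcal/mol; in the conductor-like model of acetonitrile the calculation finds 16.9 kcal/mol; the gap, 1.7 kcal/mol, lies outside the margin; the barrier in the gas phase, left as it is, lies 4.8 kcal/mol from the value computed in the conductor-like model of acetonitrile. The def2-SVP basis is too small for the bonds of oxidised sulfur. This step's gas-phase barrier is better taken from ωB97M-V/def2-TZVP, which on the same geometries gives 23.4 kcal/mol.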